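The forecaster could see the two drawn structures, the list of bonds that change, and the method that was to be applied; it could see no energy, no distance and no bond order. The reactant is `N[O:8][C:1](=[O:2])[CH:3]=[C:7](O)O` and the product is `N[O:8][C:7](O)(O)[CH:3]=[C:1]=[O:2]`. In the reactant the aminooxy oxygen O8 is bonded to the carbonyl carbon C1, which also carries O2 and is joined to C3. C3 is doubly bonded to C7, and C7 bears two hydroxyl groups. In the product O8 sits on C7, which now holds three oxygen atoms, while C1 stands between C3 and O2 with a double bond drawn to each. Two bonds are exchanged as drawn. C7-O8 forms. C1-O8 breaks. C7-C3 drops to a single bond, and C1-C3 rises to a double bond. The atoms C1, C3, C7 and O8 make up a ring of four atoms at the transition state, with O8 passing from one end of the three-carbon chain to the other.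

The forecaster reasoned that neither end of the chain would suit this migration. It argued that O8 would leave C1 only reluctantly, since the carbonyl unit would have to be rebuilt into a cumulated one. It thought that C7 should be a poor place to receive an oxygen, since C7 already carries two hydroxyl groups. The forecaster judged that lone pairs on O8 and the hydroxyl groups on C7 might give some help, but it held that the passage through the ring of four atoms would remain costly. From this the forecaster concluded that the barrier should be a high one. The forecaster also assumed that the product would be the less stable partner, and it inferred that the transition state should therefore be late. For the geometry it pictured a departing bond to C1 that would be stretched beyond the length of the new bond to C7, and it expected the new bond to be the more developed of the two.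

The geometry comes before the energies. The calculation gives the path has a single stage, and its saddle point has a single imaginary frequency of 235i cm-1. At that point the calculation places 1.90 Å for C7-O8 and 1.62 Å for C1-O8 at the transition state. For reference, the calculation gives C1-O8 at 1.36 Å at the reactant end of the path, and it gives C7-O8 at 1.44 Å at the product end of the path. In the vibration that carries the system over the saddle point, C7-O8 makes up 66% of the stretching of the two forming and breaking bonds in the imaginary mode. A word on terms is needed at this stage: by bond order is meant the Wiberg bond order in the IAO basis, by charge the IAO charge. The calculation finds a C7-O8 bond order of 0.37 at the transition state and a C1-O8 bond order of 0.61. By these bond orders, the guess that the new bond would be the more developed of the two does not hold. Measured against the two ends of the path, on average the two forming and breaking bonds stand at 42% of their change in bond order. The carbon chain responds as well, with a C7-C3 bond order of 1.08 and a C1-C3 bond order of 1.42. On the charges, the calculation gives 0.45 e on C7 at the reactant end of the path and 0.57 e on C7 at the transition state.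

The energies follow one convention: unless something else is named, an energy here is an electronic energy at B3LYP-D3(BJ)/def2-SVP in the gas phase, and a barrier is counted from the minimum at the reactant end of the path. The calculation gives a reaction energy of 18.4 kcal/mol in electronic energy between the minima at the two ends of the path at B3LYP-D3(BJ)/def2-SVP in the gas phase. As for the height of the saddle point, on this one geometry the barrier in electronic energy above the minimum at the reactant end of the path in the gas phase comes to 42.9 kcal/mol at M06-2X/def2-TZVP, 40.0 kcal/mol at ωB97M-V/def2-TZVP and 39.6 kcal/mol at B3LYP-D3(BJ)/def2-SVP.

The guesses can now be taken one by one. On the new bond, the blind forecast of 1.90 Å for C7-O8 at the transition state came out exactly right, which counts as a hit. On the departing bond, the forecast of 2.05 Å for C1-O8 came out 0.43 Å too long. On where the saddle point lies along the path, the blind forecast that the transition state would be late does not hold: the transition state is central. On the energy, the blind forecast of 40.0 kcal/mol for the barrier in electronic energy above the minimum at the reactant end of the path at B3LYP-D3(BJ)/def2-SVP in the gas phase came out 0.4 kcal/mol too high, which counts as a hit.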